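`Br[c:3]1o[cH:4][cH:2][cH:6]1.C[N:1]=[O:9]`

Bonds to sort out: C3-N1 forms, C4-O9 forms, and nothing breaks outright. The rest is a reshuffling of bond order: C3-C6 drops to a single bond, C2-C4 drops to a single bond, N1-O9 drops to a single bond, and C6-C2 rises to a double bond.

Now the partners. One is bromofuran, `Brc1ccco1`, labelled `Br[c:3]1o[cH:4][cH:2][cH:6]1`: a five-membered ring of four carbons and one oxygen, and the ring oxygen carries no label. Going round the ring from that oxygen, the atoms are C3, C6, C2 and C4. C3 holds the bromine and C4 holds a hydrogen, and both are bonded to the ring oxygen. C6 and C2 sit between them, each with a hydrogen. The other partner is nitrosomethane, `CN=O`, labelled `C[N:1]=[O:9]`: N1 carries the methyl group and is doubly bonded to O9, which carries nothing else.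

So N1, with its methyl group, joins the bromine-bearing carbon C3, and O9 joins the hydrogen-bearing carbon C4. At the transition state the reacting atoms form a ring of six atoms, and the path taken is the exo one.

The product is a bridged bicycle, `CN1O[C@@H]2C=C[C@@]1(Br)O2`, labelled `C[N:1]1[C@:3]2(Br)O[C@@H:4]([CH:2]=[CH:6]2)[O:9]1`. Its six-membered ring runs C3, C6, C2, C4, O9, N1, and the old furan oxygen bridges C3 and C4. C3 ends up with four neighbours: the bromine, the bridging oxygen, N1 and C6. C4 has its hydrogen, the bridging oxygen, O9 and C2. The methyl group stays on N1, which now sits between C3 and O9. The one carbon-carbon double bond left lies between C6 and C2, each still with its hydrogen. C3 and C4 are the two bridgeheads, and both are stereocentres as drawn.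

For this reaction's class there is a card, counted over 54 reactions that we computed ourselves; as drawn, each is a hetero-Diels-Alder reaction of a diene with a heterodienophile, and each has a path that joins its two ends; all of them are computed here along the path that takes the exo approach, form pairings other than those of a cyclopentadiene, a furan, butadiene or a 1-substituted open-chain diene with an aliphatic aldehyde, and have 7 to 10 non-hydrogen atoms in all. At ωB97M-V/def2-TZVP//B3LYP-D3(BJ)/def2-SVP in the gas phase, all energies are electronic; a barrier counts from the separated molecules. On the card the middle eight tenths of the barriers run from 19.9 kcal/mol to 29.4 kcal/mol, around a median of 22.3 kcal/mol. Tried on its own members, each left out in turn, the median of the others misses the calculated barrier by 2.8 kcal/mol on the mean; 52% of these estimates lie within two kcal/mol. This reaction's own estimate, made without it, is 22.3 kcal/mol. Its calculated barrier is 23.4 kcal/mol. This barrier lies inside the span in which eight of ten of the card's barriers lie. At 1.1 kcal/mol too low, the estimate's miss is smaller than the card's mean error of 2.8 kcal/mol. At the saddle point, for C3-N1 eight of ten of the card's reactions have 1.74 Å to 2.08 Å, the card estimates 1.95 Å, and the calculation gives 1.70 Å; for C4-O9 eight of ten of the card's reactions have 2.00 Å to 2.30 Å, the card estimates 2.19 Å, and the calculation gives 2.19 Å. The saddle point is central, judged by how far the bond changes have come.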